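`COC(=O)[C:7]1=[CH:9]CC[CH:8]=[CH:4]1.[CH2:3]=[O:5]`

Notes to self on the four formaldehyde additions. Read the drawings before anything else. Every diene is a six-membered ring with two conjugated double bonds and two methylene groups. In labels: C7 is double-bonded to C9, C7 is single-bonded to C4, C4 is double-bonded to C8, and the two methylene carbons link C8 back to C9. The varied group sits on C7, an inner carbon of the diene. That puts it directly beside the reacting carbon C9, with C4 between it and the other reacting carbon, C8. C9 and C8 each carry one hydrogen, and C4 carries one hydrogen as well.

The partner in all four is formaldehyde, `[CH2:3]=[O:5]`, with C3 as its carbon and O5 as its oxygen. Written out for the methoxycarbonyl member, the step is `COC(=O)[C:7]1=[CH:9]CC[CH:8]=[CH:4]1.[CH2:3]=[O:5]>>COC(=O)[C:7]1=[CH:4][C@H:8]2CC[C@@H:9]1[CH2:3][O:5]2`. C9-C3 forms and C8-O5 forms, the two new bonds of the step. The carbon of formaldehyde goes to the diene end beside the substituted carbon, and its oxygen goes to the end beside C4. C3-O5 drops to a single bond. C9-C7 drops to a single bond. C4-C8 drops to a single bond. C7-C4 rises to a double bond. In the product, C8 and C9 are joined by three bridges: C4 and C7 with their double bond, the two methylene carbons, and C3 and O5. The varied group stays on C7, which is now a double-bonded carbon of one bridge. For the methoxycarbonyl member that product is `COC(=O)C1=C[C@H]2CC[C@@H]1CO2`.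

What differs is the one group on C7. The four dienes are `COC(=O)[C:7]1=[CH:9]CC[CH:8]=[CH:4]1` for methoxycarbonyl, `Cl[C:7]1=[CH:9]CC[CH:8]=[CH:4]1` for chloro, `C[C:7]1=[CH:9]CC[CH:8]=[CH:4]1` for methyl and `N#C[C:7]1=[CH:9]CC[CH:8]=[CH:4]1` for cyano. Sorting by the atom bonded to C7: three members attach through carbon, and chloro attaches through chlorine. In methoxycarbonyl and cyano, that attached carbon has a multiple bond, to oxygen in one and to nitrogen in the other. In methyl it is a saturated carbon with three hydrogens. That makes three kinds of group on the same ring carbon: a pair with a multiple bond, one saturated carbon, one halogen atom.

Before any number, what would one expect from these structures? The forecaster reasoned that formaldehyde would be a poor donor and a good acceptor. It reasoned that the diene would supply electron density to the carbonyl partner. A group that enriched the diene should lower the barrier, and a group that drained it should raise it. The forecaster thought that methyl would be a weak donor enriching both ends of the diene. The forecaster reasoned that the chlorine atom would pull density inductively and give some back from its lone pairs. It judged that the net effect would be mild and that the chloro member would sit close behind methyl. The forecaster argued that the ester and cyano groups would pull density out of the terminal carbons and weaken the diene as a donor toward formaldehyde. It thought that the cyano group would be the stronger of the two, with no lone-pair donation to soften it. The forecaster expected that the barriers would climb in the order methyl, chloro, methoxycarbonyl, cyano.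

Convention for all energies below: energies are given in electronic energy at ωB97M-V/def2-TZVP//B3LYP-D3(BJ)/def2-SVP in the gas phase, unless something else is named, and a barrier is counted from the separated molecules.

On to the barrier heights themselves. The blind forecast that the barriers would rise in the order the methyl member, the chloro member, the methoxycarbonyl member and the cyano member holds as far as the calculation tells them apart: in rising order of the barrier in electronic energy above the separated molecules at ωB97M-V/def2-TZVP//B3LYP-D3(BJ)/def2-SVP in the gas phase: the chloro member, 19.1 kcal/mol, and the methyl member, 19.4 kcal/mol, about the same; the methoxycarbonyl member, 21.0 kcal/mol, and the cyano member, 21.5 kcal/mol, about the same. The calculation finds a range of 2.4 kcal/mol between the lowest and the highest value of the barrier in electronic energy above the separated molecules at ωB97M-V/def2-TZVP//B3LYP-D3(BJ)/def2-SVP in the gas phase in the series.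

Next quantity: the overall energy of the step, from the separate molecules to the bicyclic product. In rising order of the reaction energy in electronic energy between the separate, relaxed molecules of the two sides at ωB97M-V/def2-TZVP//B3LYP-D3(BJ)/def2-SVP in the gas phase: the methyl member, -25.6 kcal/mol, and the chloro member, -25.3 kcal/mol, and the methoxycarbonyl member, -25.2 kcal/mol, and the cyano member, -24.8 kcal/mol, about the same.

Then the transition state itself, with a definition for what comes next: by bond order is meant the Wiberg bond order in the IAO basis, at B3LYP-D3(BJ)/def2-SVP. The transition state is early in all four members. How far has each new bond come at that point?

Take methoxycarbonyl: C9-C3 has made 47% of its change in bond order at the transition state of the methoxycarbonyl member and C8-O5 has made 32% of its change in bond order. At the transition state of the methoxycarbonyl member, C9-C3 is further along than C8-O5. Chloro next: C9-C3 has made 49% of its change in bond order at the transition state of the chloro member and C8-O5 has made 30% of its change in bond order. At the transition state of the chloro member, C8-O5 is less advanced than C9-C3. Then methyl: C9-C3 has made 47% of its change in bond order at the transition state of the methyl member and C8-O5 has made 29% of its change in bond order. At the transition state of the methyl member, C8-O5 is less advanced than C9-C3. And cyano: C9-C3 has made 47% of its change in bond order at the transition state of the cyano member and C8-O5 has made 32% of its change in bond order.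

Bond order is one measure of the saddle point, and distance is another. The optimised structures give 2.02 Å for C9-C3 and 2.10 Å for C8-O5 at the transition state of the methoxycarbonyl member. Beside that stands 2.01 Å for C9-C3 and 2.13 Å for C8-O5 at the transition state of the chloro member. Then come 2.01 Å for C9-C3 and 2.15 Å for C8-O5 at the transition state of the methyl member and 2.03 Å for C9-C3 and 2.09 Å for C8-O5 at the transition state of the cyano member.

Does the C8-O5 distance at the transition state go along with the barrier?

Among the four members, in every pair that differs in both, the lower barrier in electronic energy above the separated molecules at ωB97M-V/def2-TZVP//B3LYP-D3(BJ)/def2-SVP in the gas phase goes with the longer C8-O5 distance at the transition state; in one further pair the barrier differs though that distance does not.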